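Which bonds have to be made and broken in `c1ccc([CH:5]=[N+:6]=[N-:3])cc1.C[C:7]#[C:2]C=O>>C[C:7]1=[C:2](C=O)[C@@H:5](c2ccccc2)[N:6]=[N:3]1`? Two bonds form, C5-C2 and N3-C7. In `[N-:3]=[N+:6]=[CH:5]c1ccccc1`, C5 carries the phenyl ring and one hydrogen, N6 is the inner nitrogen with the formal positive charge, and N3 is the end nitrogen with the formal negative charge. In `C[C:7]#[C:2]C=O`, C2 carries the aldehyde group and C7 carries the methyl group. The new bond C5-C2 therefore joins the carbon with the phenyl ring to the carbon with the aldehyde group, and the new bond N3-C7 joins the end nitrogen to the carbon with the methyl group.

What becomes of the bonds already there? C5-N6 drops to a single bond. C2-C7, a triple bond in the drawing, becomes a double bond. No drawn bond breaks outright, and every atom of both molecules stays in the product `C[C:7]1=[C:2](C=O)[C@@H:5](c2ccccc2)[N:6]=[N:3]1`, a five-membered ring of C7, C2, C5, N6 and N3.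

The step drawn here, read from left to right, is a 1,3-dipolar cycloaddition of a diazo compound to an alkyne.

At the saddle point the reacting atoms form a ring of five atoms. That saddle point and the minima on both sides were optimised at B3LYP-D3(BJ)/def2-SVP in the gas phase, and every other level in this text is a single point on those geometries. Three questions are open. How high is the barrier at the geometry's own level? What does each other level give? By how much does each barrier differ from the one at the geometry's own level?

For this step, what follows is electronic energy at B3LYP-D3(BJ)/def2-SVP in the gas phase, with each barrier counted from the separated molecules, wherever nothing else is named. The step faces an 8.0 kcal/mol barrier above the separated molecules, in electronic energy at B3LYP-D3(BJ)/def2-SVP in the gas phase.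

What do other basis sets give? One single point yields a 6.5 kcal/mol barrier above the separated molecules, in electronic energy at B3LYP-D3(BJ)/6-31G(d)//B3LYP-D3(BJ)/def2-SVP in the gas phase. Another basis set brings an 11.2 kcal/mol barrier above the separated molecules, in electronic energy at B3LYP-D3(BJ)/def2-TZVP//B3LYP-D3(BJ)/def2-SVP in the gas phase.

And other functionals? The three remaining levels keep the basis set of that last single point. One of them yields a 10.2 kcal/mol barrier above the separated molecules, in electronic energy at PBE0-D3(BJ)/def2-TZVP//B3LYP-D3(BJ)/def2-SVP in the gas phase. The next brings a 12.0 kcal/mol barrier above the separated molecules, in electronic energy at ωB97M-V/def2-TZVP//B3LYP-D3(BJ)/def2-SVP in the gas phase. The remaining one has a 14.8 kcal/mol barrier above the separated molecules, in electronic energy at ωB97X-D/def2-TZVP//B3LYP-D3(BJ)/def2-SVP in the gas phase.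

What energy separates the two sides of the drawn step? The calculation finds a reaction energy that comes to -51.9 kcal/mol between the separate, relaxed molecules of the two sides, in electronic energy at B3LYP-D3(BJ)/def2-SVP in the gas phase. The two other basis sets come next, with a reaction energy that comes to -55.4 kcal/mol between the separate, relaxed molecules of the two sides, in electronic energy at B3LYP-D3(BJ)/6-31G(d)//B3LYP-D3(BJ)/def2-SVP in the gas phase. Then stands a reaction energy that comes to -46.5 kcal/mol between the separate, relaxed molecules of the two sides, in electronic energy at B3LYP-D3(BJ)/def2-TZVP//B3LYP-D3(BJ)/def2-SVP in the gas phase. Among the other functionals there is a reaction energy that comes to -56.4 kcal/mol between the separate, relaxed molecules of the two sides, in electronic energy at PBE0-D3(BJ)/def2-TZVP//B3LYP-D3(BJ)/def2-SVP in the gas phase. Next comes a reaction energy that comes to -55.5 kcal/mol between the separate, relaxed molecules of the two sides, in electronic energy at ωB97M-V/def2-TZVP//B3LYP-D3(BJ)/def2-SVP in the gas phase. The remaining level gives a reaction energy that comes to -53.0 kcal/mol between the separate, relaxed molecules of the two sides, in electronic energy at ωB97X-D/def2-TZVP//B3LYP-D3(BJ)/def2-SVP in the gas phase.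

That leaves the question of the differences, taken in the same order as the barriers. For the two basis sets, from B3LYP-D3(BJ)/def2-SVP to B3LYP-D3(BJ)/6-31G(d)//B3LYP-D3(BJ)/def2-SVP the barrier, counted from the separated molecules, falls by 1.5 kcal/mol; both barriers are in electronic energy in the gas phase. Likewise, from B3LYP-D3(BJ)/def2-SVP to B3LYP-D3(BJ)/def2-TZVP//B3LYP-D3(BJ)/def2-SVP the barrier, counted from the separated molecules, rises by 3.2 kcal/mol; both barriers are in electronic energy in the gas phase. Turning to the other functionals, from B3LYP-D3(BJ)/def2-SVP to PBE0-D3(BJ)/def2-TZVP//B3LYP-D3(BJ)/def2-SVP the barrier, counted from the separated molecules, rises by 2.2 kcal/mol; both barriers are in electronic energy in the gas phase. Next, from B3LYP-D3(BJ)/def2-SVP to ωB97M-V/def2-TZVP//B3LYP-D3(BJ)/def2-SVP the barrier, counted from the separated molecules, rises by 4.0 kcal/mol; both barriers are in electronic energy in the gas phase. Finally, from B3LYP-D3(BJ)/def2-SVP to ωB97X-D/def2-TZVP//B3LYP-D3(BJ)/def2-SVP the barrier, counted from the separated molecules, rises by 6.8 kcal/mol; both barriers are in electronic energy in the gas phase.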